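Study notes on one step, working from the drawing. Reaction as drawn: `O=C1CC[N+:2](=[CH2:5])[N-:6]1.COC[C:1](C)=[CH2:9]>>COC[C@@:1]1(C)[CH2:5][N:2]2CCC(=O)[N:6]2[CH2:9]1`. In the first molecule, C5 is a bare methylene double-bonded to N2, which carries the formal plus charge. N6 sits beside N2, carries the formal minus charge and is attached to the ring carbonyl carbon. In the alkene, C1 bears a methyl group and a methoxymethyl group, and C9 is a bare methylene.

As drawn, from left to right, this step is a 1,3-dipolar cycloaddition of an azomethine imine to an alkene.

C5-C1 forms and N6-C9 forms. C5-N2 drops to a single bond. C1-C9 drops to a single bond. The new ring runs through C1, C5, N2, N6 and C9, and C1 ends up as a quaternary carbon.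

The forecaster judged the dipole fairly reactive. The forecaster reasoned that the quaternary centre at C1 would raise the barrier above that of a simple terminal alkene. The forecaster pictured one carbon-carbon pi bond and the formal dipole traded for two new sigma bonds in a new ring. The forecaster reasoned that the charge separation of the dipole would be discharged as well. Such a trade should be strongly downhill in electronic energy. The extra substitution at C1 should trim the energy released slightly.

Now for the numbers, starting with the convention of these notes: unless the sentence names something else, read every energy as electronic energy at ωB97M-V/def2-TZVP on geometries from B3LYP-D3(BJ)/def2-SVP in the gas phase and every barrier as measured from the separated molecules. The saddle point stands at a barrier of 13.0 kcal/mol at ωB97M-V/def2-TZVP//B3LYP-D3(BJ)/def2-SVP in the gas phase, in electronic energy, above the separated molecules. On the height of this climb, the blind forecast of 19.0 kcal/mol for the barrier in electronic energy above the separated molecules at ωB97M-V/def2-TZVP//B3LYP-D3(BJ)/def2-SVP in the gas phase was 6.0 kcal/mol too high.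

The two partners also form a complex, and that minimum is a second place to start. From there the climb comes out as a barrier of 19.7 kcal/mol at ωB97M-V/def2-TZVP//B3LYP-D3(BJ)/def2-SVP in the gas phase, in electronic energy, above the complex of the two partners.

Now the level of the geometries. Counted from the complex of the two partners the barrier in electronic energy at B3LYP-D3(BJ)/def2-SVP in the gas phase is 8.5 kcal/mol higher than counted from the separated molecules. One caution: in a basis of this size each partner borrows the other's basis functions once the two are close, which lowers the complex and the transition state by a few kcal/mol against the separated molecules (basis-set superposition).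

Next comes the method itself. Keeping the structures of the saddle point and of the minima on both sides as B3LYP-D3(BJ)/def2-SVP gave them, the barrier in electronic energy above the separated molecules in the gas phase is 8.2 kcal/mol at B3LYP-D3(BJ)/def2-SVP, 13.0 kcal/mol at B3LYP-D3(BJ)/def2-TZVP, 11.3 kcal/mol at M06-2X/6-311+G(d,p), 10.7 kcal/mol at PBE0-D3(BJ)/def2-TZVP and 13.0 kcal/mol at ωB97M-V/def2-TZVP. Set against the first of those values, going from B3LYP-D3(BJ)/def2-SVP to B3LYP-D3(BJ)/def2-TZVP//B3LYP-D3(BJ)/def2-SVP, in electronic energy in the gas phase, raises the barrier, counted from the separated molecules, by 4.8 kcal/mol. Likewise, going from B3LYP-D3(BJ)/def2-SVP to M06-2X/6-311+G(d,p)//B3LYP-D3(BJ)/def2-SVP, in electronic energy in the gas phase, raises the barrier, counted from the separated molecules, by 3.1 kcal/mol. The third comparison is this one: going from B3LYP-D3(BJ)/def2-SVP to PBE0-D3(BJ)/def2-TZVP//B3LYP-D3(BJ)/def2-SVP, in electronic energy in the gas phase, raises the barrier, counted from the separated molecules, by 2.5 kcal/mol.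

Last among the settings comes the medium. Going from the gas phase to a conductor-like polarizable continuum model of acetonitrile at B3LYP-D3(BJ)/def2-SVP, in electronic energy, raises the barrier, counted from the separated molecules, by 4.1 kcal/mol, and going from the gas phase to the SMD (solvation model based on density) continuum model of acetonitrile at B3LYP-D3(BJ)/def2-SVP, in electronic energy, raises the barrier, counted from the separated molecules, by 3.2 kcal/mol. With the other solvent, going from the gas phase to a conductor-like polarizable continuum model of toluene at B3LYP-D3(BJ)/def2-SVP, in electronic energy, raises the barrier, counted from the separated molecules, by 2.1 kcal/mol, and going from the gas phase to the SMD (solvation model based on density) continuum model of toluene at B3LYP-D3(BJ)/def2-SVP, in electronic energy, raises the barrier, counted from the separated molecules, by 1.5 kcal/mol.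

Now to where the step leads. The path ends at a reaction energy of -31.0 kcal/mol at B3LYP-D3(BJ)/def2-SVP in the gas phase, in electronic energy, between the minima at the two ends of the path. The refined energies show a reaction energy of -35.0 kcal/mol at ωB97M-V/def2-TZVP//B3LYP-D3(BJ)/def2-SVP in the gas phase, in electronic energy, between the minima at the two ends of the path. The free molecules show a reaction energy of -45.4 kcal/mol at ωB97M-V/def2-TZVP//B3LYP-D3(BJ)/def2-SVP in the gas phase, in electronic energy, between the separate, relaxed molecules of the two sides. The blind forecast of -38.0 kcal/mol for the reaction energy in electronic energy between the separate, relaxed molecules of the two sides at ωB97M-V/def2-TZVP//B3LYP-D3(BJ)/def2-SVP in the gas phase was 7.4 kcal/mol too high.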